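Each carbon of the alkene in `N/[CH:2]=[CH:4]\N` carries an amino group, one on C2 and one on C4, and the two amino groups are drawn on the same side of the double bond. Its partner `C=[CH:7][O:5]C` is methyl vinyl ether: C7 is the inner carbon of the vinyl group, joined to a methylene end on one side and to O5 on the other, and O5 carries a methyl group. The reaction as drawn is `C=[CH:7][O:5]C.N/[CH:2]=[CH:4]\N>>C=[CH:7][C@@H:2](N)[C@@H:4](N)[O:5]C`.

In this step, as in every member of its class, a carbon-carbon bond forms, a carbon-oxygen bond forms, a carbon-oxygen bond breaks and a carbon-carbon double bond becomes a single bond; the members are steps that start from two molecules, all from a public data set and recomputed here. In the steps of one class the same bonds change and the same ones share an atom; the members have at most 10 non-hydrogen atoms.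

C7-O5 breaks, which parts the vinyl group from the methoxy group. The two fragments go to the two alkene carbons of the other molecule: C7-C2 forms, O5-C4 forms, and C4-C2 drops to a single bond. At the saddle point, C7, C2, C4 and O5 make a ring of four atoms. In the product, `C=[CH:7][C@@H:2](N)[C@@H:4](N)[O:5]C`, C2 now bears the vinyl group, an amino group and a hydrogen, while C4 bears the methoxy group, an amino group and a hydrogen. C7 now has C2 as its neighbour in place of O5, and O5 stands between the methyl group and C4. C2 and C4 are both drawn as stereocentres.

The geometries come from B3LYP-D3(BJ)/def2-SVP; the barriers, electronic energies in the gas phase, count from the separated molecules. At B3LYP/def2-SVP this step's barrier is 48.9 kcal/mol, at B3LYP-D3(BJ)/def2-SVP 42.8 kcal/mol: a move by -6.1 kcal/mol. Eight of ten of the 179 steps of its class computed alike show a move between -8.1 kcal/mol and -5.2 kcal/mol, with a median of -6.4 kcal/mol: this step lies inside that span. For a next step of this class computed alike, add the class's median to its barrier at B3LYP/def2-SVP and allow 1.7 kcal/mol either way for the barrier at B3LYP-D3(BJ)/def2-SVP: of the steps counted, eight of ten or more bear that out. Taken as it is, this step's barrier at B3LYP/def2-SVP misses the one at B3LYP-D3(BJ)/def2-SVP by 6.1 kcal/mol; adding the median gives 42.5 kcal/mol and leaves 0.3 kcal/mol: within the allowance. This step is itself among the 179 steps counted.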